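`CC(C)[C:8]1=[C:3](C)[CH2:7][C:9](=[O:5])[CH2:6]1`

The bonds C6-C9, C7-C9, C6-C8, C3-C7, C9-O5 and C8-C3 are the ones that change in `CC(C)[C:8]1=[C:3](C)[CH2:7][C:9](=[O:5])[CH2:6]1>>CC(C)[C:8]([C:3](C)=[CH2:7])=[CH2:6].[C-:9]#[O+:5]`. The step drawn here, read from left to right, is a cheletropic loss of carbon monoxide from a cyclic ketone to a diene.

The reactant `CC(C)[C:8]1=[C:3](C)[CH2:7][C:9](=[O:5])[CH2:6]1` is a ketone in a five-membered ring, and the ring runs C8, C3, C7, C9, C6 and back to C8. C9 is the carbonyl carbon; it bears no hydrogen and carries O5 through a double bond. Its two ring neighbours, C6 and C7, are methylene carbons, each with two hydrogens and no other substituent. The ring double bond joins C8 and C3, the two ring atoms that have no bond to C9. C8 bears an isopropyl group and C3 bears a methyl group, so C6 and C7 are inequivalent as drawn: C6 is attached to the carbon with the isopropyl group, C7 to the carbon with the methyl group.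

Both bonds that tie C9 into the ring break, C6-C9 and C7-C9, so the ring opens at the carbonyl carbon and C9 remains bonded only to O5. That pair is the molecule `[C-:9]#[O+:5]`, where C9-O5 is drawn as a triple bond, with a formal negative charge on C9 and a formal positive charge on O5. In the open-chain diene `[CH2:7]=[C:3](C)[C:8](=[CH2:6])C(C)C`, C6-C8 rises to a double bond, C3-C7 rises to a double bond and C8-C3 drops to a single bond, with C6 and C7 now methylene ends. Every bond that changes joins atoms already bonded in the reactant. The nine carbons of the reactant are divided as eight in the diene and one in carbon monoxide.

Both barriers count from the reactant at its lowest located minimum, at B3LYP-D3(BJ)/def2-SVP, with geometries and harmonic frequencies of that level, as an ideal gas at 298.15 K and 1 atm; in this class one molecule passes through the saddle point. The Gibbs free energy of activation is the electronic barrier plus the changes in zero-point energy and thermal enthalpy, plus the entropy term, which is minus the temperature times the change in entropy. The barrier goes from 56.4 kcal/mol in electronic energy to 54.6 kcal/mol in free energy: by -1.8 kcal/mol. Over 383 counted reactions of the class: a median of -3.0 kcal/mol, -3.6 kcal/mol to -2.4 kcal/mol for four in five; here it lies over that range. Taking 3.0 kcal/mol off the electronic barrier of each of these reactions gave the one in free energy to within 0.6 kcal/mol in at least four cases in five: the margin to keep. Here: 53.4 kcal/mol with the median correction, 54.6 kcal/mol by the calculation: 1.2 kcal/mol apart, outside the margin.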